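`C[C:9]1(C)[CH:6]=[CH:7][CH:3]=[CH:2][S:8]1>>C[C:9](C)=[CH:6]/[CH:7]=[CH:3]\[CH:2]=[S:8]`

`C[C:9]1(C)[S:8][CH:2]=[CH:3][CH:7]=[C:6]1c1ccc(Cl)cc1>>C[C:9](C)=[C:6](c1ccc(Cl)cc1)/[CH:7]=[CH:3]\[CH:2]=[S:8]`

One class holds both reactions shown: taken from left to right as drawn, either one is a six-electron ring opening of a 2H-thiopyran, in which the bond from sulfur to the saturated ring carbon breaks, to an open-chain thiocarbonyl compound with a cis middle double bond.

One change separates the two reactions: C6 carries a hydrogen in the hydrogen member and a 4-chlorophenyl group in the 4-chlorophenyl member. Left-hand side, both members: a six-membered ring of one sulfur and five carbons. Ring order, for my notes: S8, C2, C3, C7, C6, C9, and back to S8. C9 is the saturated ring carbon and bears two methyl groups. Right-hand side, both members: an open chain running S8, C2, C3, C7, C6, C9. S8-C9 breaks, and the ring is open. S8-C2 rises to a double bond, C9-C6 rises to a double bond, and C7-C3 rises to a double bond. C6-C7 drops to a single bond, and C3-C2 drops to a single bond. The changed group sits on C6 on both sides, and C6 is itself an atom whose bonds change: C9-C6 and C6-C7 meet there. C6 is also the direct neighbour of C9, the carbon that parts from S8. The chlorine is remote from these atoms, on the phenyl carbon opposite the one attached to C6.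

For both members the reaction energy is taken between the reactant and the product, each at its lowest located minimum, right-hand side less left-hand side; structures are not part of the comparison: reactants and products are those of B3LYP-D3(BJ)/def2-SVP, and so are the harmonic frequencies; lower means further towards the negative; at 1.0 kcal/mol or less apart, two reaction energies are too close to call; neither the level nor the medium changes: each number is a reaction energy at B3LYP-D3(BJ)/def2-SVP in the gas phase; each free energy is that of ideal gases at 1 atm and 298.15 K.

In electronic energy, 10.9 kcal/mol is computed as the reaction energy of the hydrogen member, 15.7 kcal/mol as that of the 4-chlorophenyl member; the two differ by 4.8 kcal/mol, with the hydrogen member the lower.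

The reaction energies in free energy are 7.8 kcal/mol (the hydrogen member) and 12.8 kcal/mol (the 4-chlorophenyl member); the difference comes to 5.0 kcal/mol, and the lower value belongs to the hydrogen member.

The 4-chlorophenyl member's reaction energy less the hydrogen member's equals the energy of an exchange on paper, in which the 4-chlorophenyl member's reaction runs forwards and the hydrogen member's backwards.

On going from electronic energy to free energy the reaction energy of the hydrogen member shifts by -3.1 kcal/mol, the one of the 4-chlorophenyl member by -2.9 kcal/mol; the difference reads +4.8 kcal/mol in electronic energy and +5.0 kcal/mol in free energy and so changes by 0.2 kcal/mol.

For 222 counted pairs from 205 reactions of the class, a reaction energy shifts by 2.8 kcal/mol in the median, a difference by 0.3 kcal/mol (sizes only); eight in ten differences change by 0.6 kcal/mol at most; a lower member can be named in electronic energy in 181 pairs: in free energy the same member is lower in 171, the other in none, and the call is too close in 10; the pairs counted for the class include this pair.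

For a pair of the class that was not counted, carry the difference in electronic energy over unchanged; eight times out of ten the difference in free energy lies within 0.6 kcal/mol of that; the lower member stays the lower in 171 of 181 pairs that can be ranked; for a single reaction energy the median shift is 2.8 kcal/mol: at least twice a difference's 0.3 kcal/mol; the 0.6 kcal/mol reflects how the differences scatter, not how accurate the harmonic treatment is.

This pair: a change of 0.2 kcal/mol in the difference, within the 0.6 kcal/mol that covers eight pairs in ten; the hydrogen member stays the lower member, in electronic energy and in free energy.

How often such an estimate holds was counted on some computed cases of the class; for further cases it may hold less often.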